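The forecaster thought first of one question on seeing the structures: which carbon would be the most open to attack? The step as drawn is `Clc1ccc2c(n([c:7]([Cl:6])n2)[C@H]2[C@H](O)[C@H](O)[C@H](O2)CO)c1.C1[NH:2]CCC1>>c1cc(Cl)cc2n([C@H]3[C@@H]([C@H](O)[C@H](O3)CO)O)[c:7]([NH+:2]3CCCC3)nc12.[Cl-:6]`. In kind, the step is an attack of a neutral amine at a heteroaryl carbon that bears chlorine. In the substrate, C7 carries Cl6 and stands between the two ring nitrogens, and the sugar sits on one of those nitrogens. The pyrrolidine brings N2, which bears one hydrogen. C7-N2 forms and C7-Cl6 breaks, and the product has a positive charge on N2 beside a separate chloride.

The forecaster reasoned that C7 would be the most electrophilic position in the ring. It reasoned that the main cost would be charge separation. Two neutral molecules in the gas phase would have to develop an ammonium centre and an incipient chloride with no base to remove the proton. The forecaster judged that attraction between the two molecules should lower the energy but should not remove that cost. It concluded that this cost should set the height of the barrier. The forecaster expected C7-N2 to be largely formed at the transition state. It expected C7-Cl6 to be clearly stretched there, since chloride departure and charge development should be what the energy peak reflects.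

What has to be known to test all this? The height of the climb comes first, and that needs a stated footing: barriers start from the separate molecules, as gas-phase electronic energy. Behind both geometries and energies stands the neural network potential OrbMol v2.

How high is the climb, then? The computation yields a 4.8 kcal/mol barrier. The blind forecast of 33.0 kcal/mol for the barrier ended up 28.2 kcal/mol too high. The path was traced from one starting conformer.

What has to be known about the two bonds? A second measure stands beside their lengths: GFN2-xTB supplied the Wiberg bond orders and the charges. How far has each bond changed at the saddle point? The optimised structure shows a C7-N2 bond order of 0.46 at the transition state and a C7-Cl6 bond order of 0.85.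

And the distances, taken one bond at a time? For the carbon-nitrogen bond, the computed structures give a C7-N2 separation of 1.44 Å at the product end of the path and a C7-N2 distance of 1.85 Å at the saddle point. The forecast of 1.68 Å for C7-N2 ended up 0.17 Å too short.

What remains is the bond to chlorine. Here the computed structures give a C7-Cl6 distance of 1.71 Å at the reactant end of the path and a C7-Cl6 distance of 1.83 Å at the saddle point. The guess of 2.30 Å for C7-Cl6 turned out 0.47 Å too long. The potential approximates ωB97M-V with def2-TZVPD. To agree with DFT on like steps, the energy of the saddle point was lowered by three tenths of a kcal/mol.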